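Start with what sits on the reacting atoms in `c1ccc(-[c:1]2o[cH:8][cH:4][cH:5]2)cc1.FC(F)C[CH:9]=[O:6]>>FC(F)C[C@H:9]1[C@@:1]2(c3ccccc3)O[C@H:8]([CH:4]=[CH:5]2)[O:6]1`. C1 is the furan carbon that carries the phenyl group, and it stands next to the ring oxygen. C8 is the ring carbon on the other side of that oxygen, and it carries a hydrogen. C9 is the aldehyde carbon, with a hydrogen and a methylene group that leads on to the difluoromethyl group, and O6 is the aldehyde oxygen. Two new bonds form, C1-C9 and C8-O6. C9-O6 drops to a single bond, C1-C5 and C4-C8 each drop to a single bond, and C5-C4 rises to a double bond. The step drawn here, read from left to right, is a hetero-Diels-Alder reaction of a diene with a heterodienophile. At the transition state the reacting atoms form a ring of six atoms, on the exo path.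

From the structures one would expect a slow step. The forecaster reasoned that the furan ring would have to give up its special ring stabilisation. It reasoned that the phenyl group would lose its conjugation with the ring once C1 became a quaternary carbon. The forecaster thought that trading the carbonyl pi bond for two single bonds would return less energy than a carbon-carbon pi bond would. The difluoromethyl group was thought to make C9 readier to bond to C1. The forecaster concluded that the barrier would be high for an uncatalysed thermal step. It concluded that the losses would roughly cancel the gain from the two new bonds, leaving the product level with the reactants or slightly above them.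

From here on, unless something else is named, an energy here is an electronic energy at ωB97M-V/def2-TZVP on geometries from B3LYP-D3(BJ)/def2-SVP in the gas phase and a barrier is counted from the separated molecules. The climb to the saddle point comes out as a barrier of 22.6 kcal/mol at ωB97M-V/def2-TZVP//B3LYP-D3(BJ)/def2-SVP in the gas phase, in electronic energy, above the separated molecules. On the height of that climb, the blind forecast of 28.0 kcal/mol for the barrier in electronic energy above the separated molecules at ωB97M-V/def2-TZVP//B3LYP-D3(BJ)/def2-SVP in the gas phase lies 5.4 kcal/mol over the calculated value.

The other starting point is the complex that the two molecules form. There the same saddle point shows a barrier of 29.2 kcal/mol at ωB97M-V/def2-TZVP//B3LYP-D3(BJ)/def2-SVP in the gas phase, in electronic energy, above the complex of the two partners. The distance between the two starting points can be read on the geometries themselves. Counted from the complex of the two partners the barrier in electronic energy at B3LYP-D3(BJ)/def2-SVP in the gas phase is 8.8 kcal/mol higher than counted from the separated molecules. The depth of the complex is no sharp number here: in a double-zeta basis close partners borrow each other's basis functions, and that lowers both the complex and the transition state by a few kcal/mol against the separated molecules.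

Now keep the geometries and change the method. On the geometries optimised at B3LYP-D3(BJ)/def2-SVP, the saddle point's and those of the minima on both sides, the barrier in electronic energy above the separated molecules in the gas phase comes to 23.1 kcal/mol at B3LYP-D3(BJ)/def2-SVP, 19.1 kcal/mol at PBE0-D3(BJ)/def2-SVP, 21.2 kcal/mol at PBE0-D3(BJ)/def2-TZVP, 23.8 kcal/mol at ωB97X-D/6-311+G(d,p) and 22.6 kcal/mol at ωB97M-V/def2-TZVP. With B3LYP-D3(BJ)/def2-SVP as the reference, PBE0-D3(BJ)/def2-SVP//B3LYP-D3(BJ)/def2-SVP gives a barrier, counted from the separated molecules, that is 4.0 kcal/mol lower, in electronic energy in the gas phase, and with B3LYP-D3(BJ)/def2-SVP as the reference, PBE0-D3(BJ)/def2-TZVP//B3LYP-D3(BJ)/def2-SVP gives a barrier, counted from the separated molecules, that is 1.9 kcal/mol lower, in electronic energy in the gas phase. With B3LYP-D3(BJ)/def2-SVP as the reference, ωB97X-D/6-311+G(d,p)//B3LYP-D3(BJ)/def2-SVP moves the barrier, counted from the separated molecules, by no more than 0.7 kcal/mol, in electronic energy in the gas phase: the two values count as about the same.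

The continuum solvent models come next. At B3LYP-D3(BJ)/def2-SVP, in electronic energy, a conductor-like polarizable continuum model of acetonitrile in place of the gas phase raises the barrier, counted from the separated molecules, by 1.6 kcal/mol, and at B3LYP-D3(BJ)/def2-SVP, in electronic energy, the SMD (solvation model based on density) continuum model of acetonitrile in place of the gas phase raises the barrier, counted from the separated molecules, by 1.9 kcal/mol. At B3LYP-D3(BJ)/def2-SVP, in electronic energy, a conductor-like polarizable continuum model of toluene in place of the gas phase moves the barrier, counted from the separated molecules, by 0.8 kcal/mol: the two values count as about the same, and at B3LYP-D3(BJ)/def2-SVP, in electronic energy, the SMD (solvation model based on density) continuum model of toluene in place of the gas phase raises the barrier, counted from the separated molecules, by 1.4 kcal/mol.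

Where does the step lead? The bicyclic product stands at a reaction energy of 0.1 kcal/mol at ωB97M-V/def2-TZVP//B3LYP-D3(BJ)/def2-SVP in the gas phase, in electronic energy, between the separate, relaxed molecules of the two sides. The blind forecast of 3.0 kcal/mol for the reaction energy in electronic energy between the separate, relaxed molecules of the two sides at ωB97M-V/def2-TZVP//B3LYP-D3(BJ)/def2-SVP in the gas phase lies 2.9 kcal/mol over the calculated value. The path has a reaction energy of 6.6 kcal/mol at ωB97M-V/def2-TZVP//B3LYP-D3(BJ)/def2-SVP in the gas phase, in electronic energy, between the minima at the two ends of the path. It also has a reaction energy of 15.0 kcal/mol at B3LYP-D3(BJ)/def2-SVP in the gas phase, in electronic energy, between the minima at the two ends of the path.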